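Let us start with what sits on the reacting atoms in `[CH2:1]=[N+:4]=[N-:3].COC(OC)[C:7]1=[CH:5]CCC1>>COC(OC)[C@@:7]12CCC[C@@H:5]1[CH2:1][N:4]=[N:3]2`. In the first molecule, C1 is a methylene end carrying two hydrogens. It is bonded to N4, and N4 is bonded to the terminal N3. In the second molecule, C5 and C7 are the two carbons of a double bond inside a five-membered ring. C5 carries one hydrogen and a ring methylene. C7 carries a ring methylene and a carbon with two methoxy groups on it.

Reading across to the right-hand side, two bonds form: C1-C5 forms, and N3-C7 forms. C1-N4 drops to a single bond, and C5-C7 drops to a single bond. The new ring holds C1, N4, N3, C7 and C5, and it shares C5-C7 with the carbon ring. The step drawn here, read from left to right, is a 1,3-dipolar cycloaddition of a diazo compound to an alkene.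

At the saddle point, the reacting atoms form a ring of five atoms. The saddle point and the minima on both sides are optimised at B3LYP-D3(BJ)/def2-SVP, and every other level on our board is a single point on those structures. So we have three questions. How high is the barrier on the level of the optimised structures? What do the single points give for this saddle point? How far does each one stand from the first value?

The level is B3LYP-D3(BJ)/def2-SVP in the gas phase, the energies are given in electronic energy and a barrier is counted from the separated molecules, unless something else is named. We begin with the optimised structures, where the step carries a 10.3 kcal/mol barrier above the separated molecules, in electronic energy at B3LYP-D3(BJ)/def2-SVP in the gas phase. Next on the board is the single point with the other basis set, which carries a 9.1 kcal/mol barrier above the separated molecules, in electronic energy at B3LYP-D3(BJ)/6-31G(d)//B3LYP-D3(BJ)/def2-SVP in the gas phase. On that basis set, we then write down an 11.7 kcal/mol barrier above the separated molecules, in electronic energy at M06-2X/6-31G(d)//B3LYP-D3(BJ)/def2-SVP in the gas phase. Back on the original basis set, the saddle point carries a 9.9 kcal/mol barrier above the separated molecules, in electronic energy at PBE0-D3(BJ)/def2-SVP//B3LYP-D3(BJ)/def2-SVP in the gas phase. The final entry for this step is a 13.5 kcal/mol barrier above the separated molecules, in electronic energy at ωB97X-D/def2-SVP//B3LYP-D3(BJ)/def2-SVP in the gas phase.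

Now the other end of the path, the product against the two reactants, in the same order. On the optimised structures we have a -37.9 kcal/mol reaction energy between the separate, relaxed molecules of the two sides, in electronic energy at B3LYP-D3(BJ)/def2-SVP in the gas phase. The second entry on the board is a -40.9 kcal/mol reaction energy between the separate, relaxed molecules of the two sides, in electronic energy at B3LYP-D3(BJ)/6-31G(d)//B3LYP-D3(BJ)/def2-SVP in the gas phase. Beside it we write a -46.3 kcal/mol reaction energy between the separate, relaxed molecules of the two sides, in electronic energy at M06-2X/6-31G(d)//B3LYP-D3(BJ)/def2-SVP in the gas phase. The next line carries a -45.8 kcal/mol reaction energy between the separate, relaxed molecules of the two sides, in electronic energy at PBE0-D3(BJ)/def2-SVP//B3LYP-D3(BJ)/def2-SVP in the gas phase. We close this list with a -44.8 kcal/mol reaction energy between the separate, relaxed molecules of the two sides, in electronic energy at ωB97X-D/def2-SVP//B3LYP-D3(BJ)/def2-SVP in the gas phase.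

That leaves the third question, taken in the same order of levels. Starting with the other basis set, in electronic energy in the gas phase, the change from B3LYP-D3(BJ)/def2-SVP to B3LYP-D3(BJ)/6-31G(d)//B3LYP-D3(BJ)/def2-SVP lowers the barrier, counted from the separated molecules, by 1.2 kcal/mol. On the next line, in electronic energy in the gas phase, the change from B3LYP-D3(BJ)/def2-SVP to M06-2X/6-31G(d)//B3LYP-D3(BJ)/def2-SVP raises the barrier, counted from the separated molecules, by 1.4 kcal/mol. For the line beneath it, in electronic energy in the gas phase, the change from B3LYP-D3(BJ)/def2-SVP to PBE0-D3(BJ)/def2-SVP//B3LYP-D3(BJ)/def2-SVP moves the barrier, counted from the separated molecules, by 0.4 kcal/mol: the two values count as about the same. At the foot of the board, in electronic energy in the gas phase, the change from B3LYP-D3(BJ)/def2-SVP to ωB97X-D/def2-SVP//B3LYP-D3(BJ)/def2-SVP raises the barrier, counted from the separated molecules, by 3.2 kcal/mol.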